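`C[C:7](=[O:3])[O:1][CH2:8][CH2:5]C1CC1`

H5-O3 forms in this reaction as drawn: `C[C:7](=[O:3])[O:1][CH2:8][CH2:5]C1CC1>>C[C:7]([OH:3])=[O:1].C1CC1[CH:5]=[CH2:8]`. H5-C5 breaks, and C8-O1 breaks. As drawn, from left to right, this step is an ester pyrolysis (syn elimination of an acid from a carboxylic or carbonic ester). On the left stands one molecule, `C[C:7](=[O:3])[O:1][CH2:8][CH2:5]C1CC1`, the acetate ester of an alcohol whose two-carbon chain ends in a cyclopropyl ring. On the right stand two molecules, acetic acid `C[C:7](=[O:1])[OH:3]` and vinylcyclopropane `[CH2:8]=[CH:5]C1CC1`. In the ester, C7 carries a methyl group, the carbonyl oxygen O3 and the ester oxygen O1, and O1 is bonded to C8. C8 is a methylene carbon joined to C5, a second methylene carbon, which bears the cyclopropyl ring and H5. H5 passes from C5 to O3, and O1 leaves C8. C5-C8 rises to a double bond, O1-C7 rises to a double bond, and C7-O3 drops to a single bond. The reacting atoms H5, O3, C7, O1, C8 and C5 form a ring of six atoms at the transition state. Electronic energies in the gas phase are used throughout; a reaction energy is the difference between the separate, relaxed molecules of the two sides; only the level of the energy changes: the geometries are those of B3LYP-D3(BJ)/def2-SVP. For this step the calculation gives a reaction energy of 14.1 kcal/mol at B3LYP/def2-SVP and of 19.4 kcal/mol at B3LYP-D3(BJ)/def2-SVP; the shift is +5.3 kcal/mol. Over 220 counted steps of this class, the same change of level shifts the reaction energy by +4.8 kcal/mol in the median, by +3.9 kcal/mol to +6.5 kcal/mol in eight of ten; this step is among those counted and lies inside that span. For a further step of this class, add 4.8 kcal/mol to the value at B3LYP/def2-SVP, and the result estimates its reaction energy at B3LYP-D3(BJ)/def2-SVP, with a margin of 1.7 kcal/mol, as far as that span reaches from the median; that margin is on the change of level alone. This step by the rule: 14.1 kcal/mol plus 4.8 kcal/mol comes to 18.9 kcal/mol; the calculation at B3LYP-D3(BJ)/def2-SVP has 19.4 kcal/mol, 0.5 kcal/mol away, inside the margin.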